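The question is which bonds change in this step of an alkenyl urea, and what its barrier comes to in two kinds of calculation. In the reaction as drawn, `C/C=[C:4](/C)[NH:3][C:6](N)=[O:8]>>[H]/[N:3]=[C:6](\N)[O:8]/[C:4](C)=C\C`, C4 carries a methyl group and an alkene double bond, N3 carries one hydrogen, C6 carries an amino group, and O8 carries nothing beyond its double bond to C6. What changes in this step is this: a carbon-oxygen bond forms, a carbon-nitrogen bond breaks, a carbon-nitrogen single bond becomes a double bond and a carbon-oxygen double bond becomes a single bond; the class of this step holds steps that start from one molecule, taken from two public data sets and computed anew, that share one pattern of such changes with it. The class takes in which changing bonds share an atom and leaves out all else in a structure; in size the members go up to 10 non-hydrogen atoms. The reactant is a urea whose nitrogen N3 is joined to a butenyl chain at C4, the inner carbon of the chain's double bond, and O8 is its carbonyl oxygen. O8 and N3 both stand on C6, and C4 stands on N3, so a bond from O8 to C4 spans the urea unit. C4-N3 breaks and C4-O8 forms, which carries the butenyl chain from nitrogen to oxygen. C6-N3 rises to a double bond and C6-O8 drops to a single bond. At the saddle point the reacting atoms C4, N3, C6 and O8 form a ring of four atoms. The product is an isourea, an isomer of the reactant: O8 now bears the butenyl chain through C4, and N3, doubly bonded to C6, bears one hydrogen and no chain. Electronic energies in the gas phase, barriers from the minimum at the reactant end of the path; both levels on geometries from B3LYP-D3(BJ)/def2-SVP. This step's barrier reads 66.6 kcal/mol at B3LYP/def2-SVP and 66.9 kcal/mol at B3LYP-D3(BJ)/def2-SVP, a move by +0.3 kcal/mol. In its class, 122 steps computed alike, the same change comes to +0.3 kcal/mol in the median and to between -0.5 kcal/mol and +1.0 kcal/mol in eight of ten: this step lies inside that span. A small median move, +0.3 kcal/mol: the allowance is what to mind; take the barrier at B3LYP/def2-SVP of a next step computed alike and add the median of its class; the barrier at B3LYP-D3(BJ)/def2-SVP should lie within 0.8 kcal/mol of that: in the class itself that held for eight of ten or more of the steps. Taken as it is, this step's barrier at B3LYP/def2-SVP misses the one at B3LYP-D3(BJ)/def2-SVP by 0.3 kcal/mol; the class's median added gives a sum of 66.9 kcal/mol, 0.0 kcal/mol away: within the allowance. This step is one of the 122 steps counted.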